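`CO[C:2](=O)[C@@:9]1(C)[CH:3]=[CH:5][CH:1]=[C:8]1CC#N`

Question: when the group on C8 is varied across five members of one ester migration, how high are the barriers, and which other quantity changes from member to member along with them?

The position that varies is C8, and five groups are tried there: cyanomethyl in `CO[C:2](=O)[C@@:9]1(C)[CH:3]=[CH:5][CH:1]=[C:8]1CC#N`, (methoxycarbonyl)methyl in `COC(=O)CC1=CC=C[C@]1(C)C(=O)OC`, methoxycarbonyloxy in `COC(=O)OC1=CC=C[C@]1(C)C(=O)OC`, acetoxymethyl in `COC(=O)[C@]1(C)C=CC=C1COC(C)=O` and isopropoxy in `COC(=O)[C@@]1(C)C=CC=C1OC(C)C`.

Every member is built on a five-membered carbon ring with two double bonds. One ring atom, C9, carries a methyl group and the ester group, whose carbon is C2. The reactant has its double bonds between C3 and C5 and between C1 and C8. The cyanomethyl member serves as the drawn example: `CO[C:2](=O)[C@@:9]1(C)[CH:3]=[CH:5][CH:1]=[C:8]1CC#N>>CO[C:2](=O)[C@@H:3]1[C:9](C)=[C:8](CC#N)[CH:1]=[CH:5]1`. All five members change the same bonds. C2-C3 forms and C2-C9 breaks, and the ester group thereby moves from C9 to its ring neighbour C3. In the same step, C9-C8 rises to a double bond and C5-C1 rises to a double bond, while C3-C5 drops to a single bond and C1-C8 drops to a single bond.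

The variation sits close to these changes. C8 is bonded directly to C9, the atom that gives up the ester group, and it is an end of two bonds that change their order. C8 has no bond to C3, the atom that takes the ester group up. The drawn structures divide the members by the atom that joins the group to C8. Cyanomethyl, (methoxycarbonyl)methyl and acetoxymethyl are joined through a methylene carbon, and they differ in what that carbon carries. Methoxycarbonyloxy and isopropoxy are joined through an oxygen atom. That oxygen carries a carbonyl carbon in the first of this pair and a carbon with two methyl groups in the second.

Three questions are open. How high is each barrier? Does the atom joined to C8 divide the barriers as it divides the structures? What else changes between the members?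

For the energies, the level is ωB97M-V/def2-TZVP//B3LYP-D3(BJ)/def2-SVP in the gas phase and the energies are given in electronic energy, unless something else is named; a barrier is counted from the reactant at its lowest located minimum. In the calculation, in rising order of the barrier in electronic energy above the reactant at its lowest located minimum at ωB97M-V/def2-TZVP//B3LYP-D3(BJ)/def2-SVP in the gas phase: the acetoxymethyl member, 29.1 kcal/mol, and the (methoxycarbonyl)methyl member, 29.9 kcal/mol, about the same; the methoxycarbonyloxy member, 31.6 kcal/mol, and the cyanomethyl member, 32.0 kcal/mol, and the isopropoxy member, 32.4 kcal/mol, about the same. The five members span a range of 3.3 kcal/mol between the lowest and the highest value of the barrier in electronic energy above the reactant at its lowest located minimum at ωB97M-V/def2-TZVP//B3LYP-D3(BJ)/def2-SVP in the gas phase in the series. Beside that stands a range of 2.4 kcal/mol between the lowest and the highest value of the barrier in electronic energy above the reactant at its lowest located minimum at B3LYP-D3(BJ)/def2-SVP in the gas phase in the series.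

The reaction energy is the next quantity to consider. Reactant and product of each member are isomers, with the same groups on a ring of the same size. For the computed pairs, in rising order of the reaction energy in electronic energy between the separate, relaxed molecules of the two sides at ωB97M-V/def2-TZVP//B3LYP-D3(BJ)/def2-SVP in the gas phase: the methoxycarbonyloxy member, -2.9 kcal/mol; the cyanomethyl member, -1.0 kcal/mol, and the acetoxymethyl member, -0.9 kcal/mol, and the (methoxycarbonyl)methyl member, -0.7 kcal/mol, and the isopropoxy member, -0.2 kcal/mol, about the same.

The saddle point comes next: how far apart are the migrating carbon and its two ring partners? Among the members joined through a methylene carbon, C2-C3 at the transition state of the cyanomethyl member, 1.90 Å, and C2-C9, 1.91 Å, are about the same, C2-C3 at the transition state of the (methoxycarbonyl)methyl member, 1.86 Å, and C2-C9, 1.86 Å, are about the same, and C2-C3 at the transition state of the acetoxymethyl member, 1.90 Å, and C2-C9, 1.89 Å, are about the same. Among those joined through oxygen, C2-C3 at the transition state of the methoxycarbonyloxy member, 1.88 Å, and C2-C9, 1.89 Å, are about the same, and C2-C3 at the transition state of the isopropoxy member, 1.80 Å, and C2-C9, 1.82 Å, are about the same.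

Which of the two bonds has come further on the way to the product? Here, by bond order is meant the Wiberg bond order in the IAO basis, at B3LYP-D3(BJ)/def2-SVP. Over the whole series, the transition state is central in all five members. Bond orders give each member a pair of percentages, taken here in the order of the drawn groups. C2-C3 has covered 45% of the way to its product bond order at the transition state of the cyanomethyl member, and C2-C9 has covered 56% of the way to its product bond order. Next, C2-C3 has covered 47% of the way to its product bond order at the transition state of the (methoxycarbonyl)methyl member, and C2-C9 has covered 53% of the way to its product bond order. Then, C2-C3 has covered 45% of the way to its product bond order at the transition state of the acetoxymethyl member, and C2-C9 has covered 54% of the way to its product bond order. Turning to the oxygen-joined groups, C2-C3 has covered 45% of the way to its product bond order at the transition state of the methoxycarbonyloxy member, and C2-C9 has covered 54% of the way to its product bond order. The remaining member gives the closing pair: C2-C3 has covered 52% of the way to its product bond order at the transition state of the isopropoxy member, and C2-C9 has covered 48% of the way to its product bond order. On the computed verdict for this pair, at the transition state of the isopropoxy member, C2-C3 and C2-C9 are about equally far along.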